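`Brc1ccc([S@:7]([S:9][CH3:5])=[O:6])cc1`

What does an ethyl group in place of the 4-bromophenyl group on the sulfur S7 do to the barrier of this hydrogen transfer and sulfur-sulfur cleavage?

The 4-bromophenyl member is drawn as `Brc1ccc([S@:7]([S:9][CH3:5])=[O:6])cc1>>[CH2:5]=[S:9].Brc1ccc([S:7][OH:6])cc1`. In `[CH3:5][S:9][S@:7](=[O:6])c1ccc(Br)cc1` the sulfur S7 bears the aryl ring, the oxygen O6 and the second sulfur S9, and S9 bears the methyl carbon C5 with its hydrogen H5. The ethyl member starts from `CC[S@@:7](=[O:6])[S:9][CH3:5]`, with the same O6, S9 and C5 and an ethyl group on S7 in place of the ring. In both members H5-O6 forms, H5-C5 breaks and S9-S7 breaks, while C5-S9 rises to a double bond and S7-O6 drops to a single bond. The varied group sits on S7, an atom that loses a bond; C5 and H5 are not bonded to S7. The first member gives `C=S` and `OSc1ccc(Br)cc1`, the second `C=S` and `CCSO`.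

The forecaster reasoned that the electron pair of the sulfur-sulfur bond would end up as a lone pair on S7. It reasoned that the fragment around S7 would take on some anionic character at the transition state. The forecaster expected an electron-withdrawing 4-bromophenyl group to stabilise that character better than a mildly donating ethyl group. It thought the aryl group would also weaken the sulfur-sulfur bond in the reactant. The forecaster assumed that a less basic O6 would work against the proton transfer, and it judged that the stabilisation at sulfur should outweigh this. The forecaster concluded that the 4-bromophenyl member would have the lower barrier, and it guessed a size for the gap.

Energies are given in electronic energy at ωB97M-V/def2-TZVP//B3LYP-D3(BJ)/def2-SVP in the gas phase and a barrier is counted from the reactant at its lowest located minimum, unless something else is named. The blind forecast that the 4-bromophenyl member would have the lower barrier does not hold: the barrier in electronic energy above the reactant at its lowest located minimum at ωB97M-V/def2-TZVP//B3LYP-D3(BJ)/def2-SVP in the gas phase for the ethyl member, 28.1 kcal/mol, is lower than that for the 4-bromophenyl member, 29.9 kcal/mol. On the size of the gap, the blind forecast of 2.0 kcal/mol for the gap by which the 4-bromophenyl member would lie below the other, both barriers taken in electronic energy above the reactant at its lowest located minimum at ωB97M-V/def2-TZVP//B3LYP-D3(BJ)/def2-SVP in the gas phase, came out 3.8 kcal/mol too large. Set side by side, the barrier in electronic energy above the reactant at its lowest located minimum at ωB97M-V/def2-TZVP//B3LYP-D3(BJ)/def2-SVP in the gas phase of the ethyl member lies 1.8 kcal/mol below that of the 4-bromophenyl member.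

The two transition states come next. By bond order is meant the Wiberg bond order in the IAO basis, by charge the IAO charge, at B3LYP-D3(BJ)/def2-SVP. The varied group stands on S7, and S9-S7 is the bond that S7 gives up. How far has that bond come in each member, beside H5-C5 and H5-O6? H5-O6, H5-C5 and S9-S7 are about equally far along at the transition state of the 4-bromophenyl member. On the transfer of H5, H5-C5 and H5-O6 are about equally far along at the transition state of the ethyl member. Between the members, the two members are about the same in the share of its change in bond order that H5-O6 has made, the share of its change in bond order that H5-C5 has made, the share of its change in bond order that S9-S7 has made, the charge on H5, the charge on C5, the charge on S9 and the charge on O6, all at the transition state. Along the path, the transition state is central in both members.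

That list of charges leaves out S7, the atom that bears the varied group. The charge on S7 at the transition state of the 4-bromophenyl member, 0.70 e, is more positive than that at the transition state of the ethyl member, 0.65 e. For the point where each step ends, the reaction energy in electronic energy between the separate, relaxed molecules of the two sides at ωB97M-V/def2-TZVP//B3LYP-D3(BJ)/def2-SVP in the gas phase for the 4-bromophenyl member, 26.1 kcal/mol, and that for the ethyl member, 25.8 kcal/mol, are about the same. Finally, the barrier in electronic energy above the reactant at its lowest located minimum at B3LYP-D3(BJ)/def2-SVP in the gas phase for the 4-bromophenyl member, 18.3 kcal/mol, and that for the ethyl member, 17.5 kcal/mol, are about the same.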